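`C[C@@H:3]1[CH2:6][C:8](c2ccoc2)=[N:9]1`

How long is the ring bond C6-C3 when this step reaches its saddle point? The step as drawn is `C[C@@H:3]1[CH2:6][C:8](c2ccoc2)=[N:9]1>>C/[CH:3]=[N:9]\[C:8](c1ccoc1)=[CH2:6]`. As drawn, from left to right, this step is a four-electron ring opening of a 1-azetine.

The reactant holds a four-membered ring with one nitrogen atom and one carbon-nitrogen double bond. Within that ring, C3 bears a methyl group and one hydrogen, C6 is a methylene carbon, and C8 bears the furan ring and carries the double bond to N9. Reading the two sides against each other, C6-C3 breaks and no new bond forms as drawn. C6-C8 rises to a double bond, N9-C3 rises to a double bond, and C8-N9 drops to a single bond. C3 keeps the methyl group and C8 keeps the furan ring, so both groups stay on reacting atoms.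

The bond orders are of Wiberg's kind, in the IAO basis and the charges are IAO charges, at B3LYP-D3(BJ)/def2-SVP. How far has the breaking bond stretched, how far have the other three bonds changed, and does either end of the breaking bond take up charge?

In the optimised structures, the path runs from C6-C3 at 1.56 Å at the reactant end of the path to C6-C3 at 2.16 Å at the transition state. The breaking bond has a C6-C3 bond order of 0.54, and C6-C3 stands at 47% of its change in bond order. The two bonds that end as double bonds stand at a C6-C8 bond order of 1.31 and an N9-C3 bond order of 1.36, beside a C8-N9 bond order of 1.48 for the bond that ends as a single bond. On the methylene end the calculation places -0.30 e on C6 at the reactant end of the path and -0.37 e on C6 at the transition state. On the methyl-bearing end it places 0.03 e on C3 at the reactant end of the path and 0.08 e on C3 at the transition state.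

Where does this structure lie between reactant and product? This is a central transition state, and along the path the bonds change in one stage.

For the energies, the level is PBE0-D3(BJ)/def2-SVP//B3LYP-D3(BJ)/def2-SVP in the gas phase and the energies are given in free energy (low modes after Grimme, 1 M), unless something else is named; a barrier is counted from the reactant at its lowest located minimum. How high is the saddle point? In the calculation, keeping the structures of the saddle point and of the minima on both sides as B3LYP-D3(BJ)/def2-SVP gave them, the barrier in free energy (low modes after Grimme, 1 M) above the reactant at its lowest located minimum in the gas phase is 36.6 kcal/mol at B3LYP-D3(BJ)/def2-SVP, 35.6 kcal/mol at B3LYP-D3(BJ)/def2-TZVP, 39.9 kcal/mol at M06-2X/6-311+G(d,p), 41.4 kcal/mol at ωB97X-D/6-311+G(d,p) and 40.2 kcal/mol at PBE0-D3(BJ)/def2-SVP.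

Does a continuum medium change that height? Going from the gas phase to the SMD (solvation model based on density) continuum model of acetonitrile at B3LYP-D3(BJ)/def2-SVP, in electronic energy, raises the barrier, counted from the reactant at its lowest located minimum, by 1.4 kcal/mol. With the second continuum model, going from the gas phase to a conductor-like polarizable continuum model of acetonitrile at B3LYP-D3(BJ)/def2-SVP, in electronic energy, moves the barrier, counted from the reactant at its lowest located minimum, by 0.5 kcal/mol, which counts as about the same.

Where does the step end? It closes with a 0.5 kcal/mol reaction energy in free energy (low modes after Grimme, 1 M) between the separate, relaxed molecules of the two sides at PBE0-D3(BJ)/def2-SVP//B3LYP-D3(BJ)/def2-SVP in the gas phase.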